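`O=[S@@:4](c1ccc(OC(F)(F)F)cc1)[O:1][CH2:3][CH:8]=[CH2:2]`

Sulfur S4 of `O=[S@@:4](c1ccc(OC(F)(F)F)cc1)[O:1][CH2:3][CH:8]=[CH2:2]` carries three atoms: a doubly bonded oxygen with no label, the singly bonded O1, and a carbon of a benzene ring whose para position bears a trifluoromethoxy group. O1 links S4 to the methylene carbon C3. C3 is joined to the methine carbon C8, and C8 is doubly bonded to the terminal methylene carbon C2. The three carbons C3, C8 and C2 bear no substituent other than hydrogen. The structure on the other side of the arrow is `O=[S@:4](c1ccc(OC(F)(F)F)cc1)([CH2:2][CH:8]=[CH2:3])=[O:1]`.

As drawn, from left to right, this step is a [2,3] rearrangement of an allyl sulfinate to an allyl sulfone.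

In this step the C3-O1 bond breaks and the new C2-S4 bond forms. O1-S4 rises to a double bond, C2-C8 drops to a single bond, and C8-C3 rises to a double bond. At the saddle point the reacting atoms S4, O1, C3, C8 and C2 form a ring of five atoms. In the sulfone, S4 carries four atoms: two doubly bonded oxygens, the benzene ring carbon and C2. C2 is there a methylene carbon between S4 and C8, and C3 is the terminal methylene carbon of the double bond to C8. S4 is drawn as a stereocentre in the sulfinate; in the sulfone its two oxygens make it none.

Nothing was optimised in a solvent model: the gas-phase geometries are kept, and the energy in such a model is computed on them as they are; a barrier is counted from the reactant at its lowest located minimum; the barriers told here are electronic energies, all at B3LYP-D3(BJ)/def2-SVP. From the gas phase to a conductor-like polarizable continuum model of toluene this step's barrier goes from 34.4 kcal/mol to 33.1 kcal/mol, and the shift is -1.3 kcal/mol. Taking the 96 counted steps of the class together, a median shift of -1.7 kcal/mol is found, and a span of -2.4 kcal/mol to -1.4 kcal/mol for eight of ten; this step is one of the counted; it lies above that span. As for a further step of this class, take 1.7 kcal/mol off its barrier in the gas phase to estimate the one in the conductor-like model of toluene, plus or minus 0.7 kcal/mol (so far does the span reach from its median); the margin tells how well the one medium's barrier can stand in for the other's, nothing on the continuum model's accuracy. With this step's own numbers the rule reads 34.4 kcal/mol less 1.7 kcal/mol, or 32.7 kcal/mol, beside 33.1 kcal/mol computed in the conductor-like model of toluene, so that 0.4 kcal/mol lies between the two, inside the margin; without the 1.7 kcal/mol of the rule the gap is 1.3 kcal/mol; a step past the span's end nearer the median may still be inside the margin, which goes by the longer side.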